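Question: for the step `[CH:3]#[N+:7][CH2-:4].CC/[CH:5]=[N:2]/C>>CC[C@@H:5]1[CH:3]=[N:7][CH2:4][N:2]1C`, how high is the barrier at each of three levels of theory, and what reaction energy goes with it at each?

Answer: Two bonds have to be made, C3-C5 and C4-N2, and no bond has to break. C5-N2 drops to a single bond, and C3-N7 drops from a triple to a double bond. In the nitrile ylide `[CH:3]#[N+:7][CH2-:4]`, C3 is the terminal carbon of the triple bond to N7, and C4 is the methylene end on N7, with the formal negative charge on C4 and the formal positive charge on N7. In the imine `CC/[CH:5]=[N:2]/C`, C5 carries the ethyl group and N2 the methyl group. The new bonds join the two ends of the ylide to the two atoms of the imine, and the product is a five-membered ring of C5, C3, N7, C4 and N2. The step drawn here, read from left to right, is a 1,3-dipolar cycloaddition of a nitrile ylide to an imine.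

How high is the saddle point on the way to that ring, and how far does its energy differ from level to level? The saddle point and the minima on both sides were optimised at B3LYP-D3(BJ)/def2-SVP, and every other level is a single point on those structures. What follows is electronic energy at B3LYP-D3(BJ)/def2-SVP in the gas phase, with each barrier counted from the separated molecules, wherever nothing else is named.

For this step the calculation finds a 6.1 kcal/mol barrier at B3LYP-D3(BJ)/def2-SVP in the gas phase, in electronic energy, above the separated molecules. A single point on the optimised structures shows a 4.2 kcal/mol barrier at B3LYP-D3(BJ)/6-31G(d)//B3LYP-D3(BJ)/def2-SVP in the gas phase, in electronic energy, above the separated molecules. The remaining single point comes to a 7.4 kcal/mol barrier at B3LYP-D3(BJ)/def2-TZVP//B3LYP-D3(BJ)/def2-SVP in the gas phase, in electronic energy, above the separated molecules.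

What reaction energy belongs to each level? The step has a reaction energy of -60.3 kcal/mol at B3LYP-D3(BJ)/def2-SVP in the gas phase, in electronic energy, between the separate, relaxed molecules of the two sides. The next single point shows a reaction energy of -62.1 kcal/mol at B3LYP-D3(BJ)/6-31G(d)//B3LYP-D3(BJ)/def2-SVP in the gas phase, in electronic energy, between the separate, relaxed molecules of the two sides. The remaining one comes to a reaction energy of -54.9 kcal/mol at B3LYP-D3(BJ)/def2-TZVP//B3LYP-D3(BJ)/def2-SVP in the gas phase, in electronic energy, between the separate, relaxed molecules of the two sides.

How far does each single-point barrier lie from the barrier at the level of the optimisation? Taking the levels in the same order, from B3LYP-D3(BJ)/def2-SVP to B3LYP-D3(BJ)/6-31G(d)//B3LYP-D3(BJ)/def2-SVP the barrier, counted from the separated molecules, falls by 1.9 kcal/mol; both barriers are in electronic energy in the gas phase. For the remaining level, from B3LYP-D3(BJ)/def2-SVP to B3LYP-D3(BJ)/def2-TZVP//B3LYP-D3(BJ)/def2-SVP the barrier, counted from the separated molecules, rises by 1.3 kcal/mol; both barriers are in electronic energy in the gas phase. Outside that comparison, for steps of this kind the more reliable ωB97M-V/def2-TZVP puts the reaction energy about 11 kcal/mol lower than B3LYP-D3(BJ)/def2-TZVP does, which would make it about -66 kcal/mol for this step.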